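The molecule appears here: `c1(c(c[c:1]([c:5](-[c:6]2[cH:10]c3c(cccc3)c(=O)[n:11]2[CH2:9]C=C)[cH:3]1)[CH:4]=[O:12])OC)OC` From the vinyl end, the allyl chain runs through its methylene carbon to N11, the nitrogen of a lactam ring fused to a benzene ring. Beyond N11 lies C6, and the moving bond C6-C5 leads from this ring into another benzene ring, which carries a formyl group on C1 and a pair of methoxy groups further round. No bond forms or breaks: this is a biaryl-type turn through the plane. Next to the axis, C1 bears an acyl carbon, C3 bears a hydrogen, N11 bears a methylene carbon and C10 bears a hydrogen. In the flat form N11 lines up with C3, and C10 with C1. The neural network potential OrbMol v2 produced the coordinates and energies.

The forecaster, working from the drawing alone, saw one large group on each side of the axis: the allyl-bearing N11, whose neighbouring carbonyl pushed the methylene toward the bond, and the formyl group on C1. These groups could not share one side of the axis, and the loss of conjugation across the bond looked cheap beside that clash, so the forecaster pictured the rings far from coplanar at the start, yet short of a right angle, with residual conjugation and weak contacts tilting them. The passage through the plane seemed the easier of the available routes, with each large group crossing only a hydrogen. The formyl group was judged able to rotate out of its ring plane, paying in lost conjugation. The allyl methylene, buttressed by the carbonyl, seemed able only to splay and bend out of plane, with its vinyl arm turned away from the ring. Buckling of both rings and a stretch of the central bond completed the picture, and together these relaxations led the forecaster to a moderate barrier.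

The calculation follows the turn from the first minimum to the second. The twist of one ring against the other is about 80° in the first minimum, 14° in the transition state and about 85° in the second minimum. The guess for the twist at the start, 72°, lay about 8° too narrow. The potential was trained to match ωB97M-V/def2-TZVPD. C6-C5 passes from 1.49 Å in the first minimum to 1.51 Å at the transition state and to 1.49 Å in the second minimum. The angle N11-C6-C5 goes from 118° through 123° in the transition structure to 118°. The dihedral angle N11-C6-C5-C1 measures 160° at the saddle point. On the edge where N11 faces C3, the closest contact at the saddle point is H9···H3 at 1.80 Å. Where C10 passes C1, the nearest approach is H10···H4 at 1.85 Å. C1-C4 turns as well on the way. Gas-phase electronic energy is meant, counted from the starting form. The path crosses a saddle point 25.9 kcal/mol above the start. The path began from one starting conformer. The guess of 16.0 kcal/mol for the barrier ended up 9.9 kcal/mol too low. The step ends 3.7 kcal/mol above its start. The second minimum faces a barrier of 22.2 kcal/mol for the way back. Only this passage was computed, not the one that brings N11 past C1.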